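What happens in this step, and how high is its barrier: `Br[C:6]([CH:8]=[CH2:1])=[CH2:2].COC(=O)OC[CH:7]=[O:3]>>COC(=O)OC[C@@H:7]1[CH2:2][C:6](Br)=[CH:8][CH2:1][O:3]1`?

Let us go the way a forecaster went, and begin with what it could see and what it could not. It saw the two structures and the bonds that change, and it saw no number from the calculation. As drawn, from left to right, this step is a hetero-Diels-Alder reaction of a diene with a heterodienophile. Partner A is `[CH2:1]=[CH:8][C:6](=[CH2:2])Br`, which bears C1, C2, C6 and C8, and partner B is `COC(=O)OC[CH:7]=[O:3]`, which bears O3 and C7.

Now read the drawing slowly. C2 joins C7 and C1 joins O3, so a ring of six atoms closes. C6-C8 rises to a double bond, while C2-C6, C8-C1 and C7-O3 each drop to a single bond. The bromine stays on C6, and the carbonate group stays on the side chain at C7.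

From here the forecaster had only reasoning to go on. The forecaster reasoned that the carbonyl of partner B would be a poor partner for a plain diene. It judged the bromine on C6 a mild perturbation. It thought that the carbonate would make C7 only somewhat more electrophilic. It reasoned that the climb would therefore be hard, and it expected the cost of bringing two molecules together to add to it in free energy. For the geometry, the diene terminus C2 was expected to attack the electrophilic carbon C7 first. The forecaster thought that C1-O3 would lag, with the less nucleophilic oxygen at that end. It judged the transition state central, since both new bonds should still be some way from their final lengths.

Now let us turn to the calculation, and take the geometry before any energy. The calculation locates a saddle point with a single imaginary frequency of 554i cm-1, and the path runs in one stage. Start with the carbon end of the new ring. The optimised structure has a C2-C7 distance of 2.01 Å at the transition state. The forecast of 2.05 Å for C2-C7 came out 0.04 Å too long, which counts as a hit. Now the oxygen end, where the same structure has a C1-O3 distance of 2.08 Å. On this second distance, the forecast of 2.30 Å for C1-O3 came out 0.22 Å too long. For comparison, the finished ring has a C2-C7 distance of 1.54 Å at the product end of the path and a C1-O3 distance of 1.42 Å.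

Lengths are one measure of how far a bond has come, and bond orders are another. Here, bond orders are Wiberg bond orders in the IAO basis and charges are IAO charges, at B3LYP-D3(BJ)/def2-SVP. The two new bonds appear as C2-C7 with a bond order of 0.49 at the transition state and C1-O3 with a bond order of 0.33. The carbon frame of partner A shows C6-C8 with a bond order of 1.38, C2-C6 with a bond order of 1.40 and C8-C1 with a bond order of 1.49. The carbonyl of partner B shows C7-O3 with a bond order of 1.45.

Next, ask how far each new bond has travelled. C2-C7 has made 50% of its change in bond order, and C1-O3 has made 34% of its change in bond order. On average the two forming bonds stand at 42% of their change in bond order, and the calculation reports a synchronicity of 0.82 at the transition state. The motion across the saddle point can be read in the same way: C2-C7 makes up 69% of the stretching of the two forming bonds in the imaginary mode, and C1-O3 makes up 31% of the stretching of the two forming bonds in the imaginary mode. The blind forecast that the transition state would be central holds: this is a central transition state.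

Electrons move between the partners too. Partner A has given up 0.21 e of charge at the transition state, and partner B has taken up 0.21 e of charge at the transition state.

That leaves the energies. For these, unless the sentence names something else, read every energy as free energy (harmonic, 1 M) at B3LYP-D3(BJ)/def2-TZVP on geometries from B3LYP-D3(BJ)/def2-SVP in the gas phase and every barrier as measured from the separated molecules. The transition state computed for this step is the exo one. Beginning with the orbitals of the separate partners, the gap from the HOMO of partner A to the LUMO of partner B at B3LYP-D3(BJ)/def2-SVP, 5.7 eV, is smaller than the gap from the HOMO of partner B to the LUMO of partner A at B3LYP-D3(BJ)/def2-SVP, 6.1 eV. The energy of the saddle point can then be split into a cost for each partner and an attraction between them: the 25.1 kcal/mol of electronic energy to distort partner A, the 16.7 kcal/mol of electronic energy to distort partner B and the electronic interaction energy of -25.0 kcal/mol between them add up to the barrier of 16.8 kcal/mol in electronic energy above the separated molecules at B3LYP-D3(BJ)/def2-SVP in the gas phase. Comparing the two costs, the electronic distortion energy of partner B at B3LYP-D3(BJ)/def2-SVP in the gas phase, 16.7 kcal/mol, is smaller than that of partner A, 25.1 kcal/mol.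

Two energies remain, and we take the overall balance of the step before its climb. Between its two ends, the calculation gives a reaction energy of -5.2 kcal/mol at B3LYP-D3(BJ)/def2-TZVP//B3LYP-D3(BJ)/def2-SVP in the gas phase, in free energy (harmonic, 1 M), between the separate, relaxed molecules of the two sides. The climb to the saddle point comes out as a 36.3 kcal/mol barrier at B3LYP-D3(BJ)/def2-TZVP//B3LYP-D3(BJ)/def2-SVP in the gas phase, in free energy (harmonic, 1 M), above the separated molecules. The blind forecast of 34.0 kcal/mol for the barrier in free energy (harmonic, 1 M) above the separated molecules at B3LYP-D3(BJ)/def2-TZVP//B3LYP-D3(BJ)/def2-SVP in the gas phase came out 2.3 kcal/mol too low.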